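Bonds to make and bonds to change, read off the labels: `C[C:8]#[N+:2][O-:4].O=[N+]([O-])/[CH:7]=[CH:9]/C1CC1>>C[C:8]1=[N:2][O:4][C@@H:9](C2CC2)[C@@H:7]1[N+](=O)[O-]`. As drawn, from left to right, this step is a 1,3-dipolar cycloaddition of a nitrile oxide to an alkene.

Two bonds have to be made: C8-C7 forms and O4-C9 forms. No bond is drawn as broken. The drawn change elsewhere is one of bond order: C8-N2, a triple bond on the left-hand side, is a double bond in the product, and C7-C9 drops to a single bond.

The left-hand molecule is acetonitrile oxide, a chain of C8, N2 and O4 with a methyl group on C8. N2 carries a formal plus charge and O4 a formal minus charge. C8 bears no hydrogen, and the methyl group is its one substituent.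

The other molecule is an alkene with one hydrogen on each of its two carbons. C7 carries a nitro group and C9 carries a cyclopropyl group, and the two groups are drawn trans across C7-C9. The labels give the pairing of the ends: C8 joins the carbon with the nitro group, and O4 joins the carbon with the cyclopropyl group. The methyl group, the nitro group and the cyclopropyl ring of three carbons appear unchanged on the right-hand side.

What is new in the product is a five-membered ring of C8, N2, O4, C9 and C7, closed by the two new bonds. The formal charges on N2 and O4 are gone, and C7 and C9 are now stereocentres, each drawn with a defined configuration.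

The geometries come from B3LYP-D3(BJ)/def2-SVP; the barriers, electronic energies in the gas phase, count from the separated molecules. This step's barrier reads 6.5 kcal/mol at B3LYP-D3(BJ)/def2-SVP and 10.2 kcal/mol at B3LYP-D3(BJ)/def2-TZVP, a move by +3.7 kcal/mol. For that change the class's median is +2.9 kcal/mol over 1,453 steps computed alike; eight of ten lie between +2.1 kcal/mol and +4.0 kcal/mol; this step lies inside that span. For a next step of this class computed alike: add the class's median to the barrier at B3LYP-D3(BJ)/def2-SVP and allow for 1.1 kcal/mol: so near the sum came to the barrier at B3LYP-D3(BJ)/def2-TZVP in eight of ten or more of these steps. On this step itself 6.5 kcal/mol with the median added gives 9.4 kcal/mol, 0.8 kcal/mol from the 10.2 kcal/mol at B3LYP-D3(BJ)/def2-TZVP: within that allowance.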